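In the reaction as drawn, `CC(C)CC[c:5]1[n:3][n:7][n:1](C)[n:9]1>>CC(C)CC[C:5]#[N+:9][N-:1]C.[N:3]#[N:7]`, an isopentyl chain sits on C5 and a methyl group sits on N1. The step drawn here, read from left to right, is a loss of dinitrogen from a 2-substituted tetrazole to a nitrile imine. The left side is a single molecule, `CC(C)CC[c:5]1[n:3][n:7][n:1](C)[n:9]1`, a ring of five atoms, one carbon and four nitrogens. The right side is two molecules: `C[N-:1][N+:9]#[C:5]CCC(C)C`, an open chain with no ring left in it, and `[N:3]#[N:7]`, a molecule of two nitrogen atoms and nothing else. Two ring bonds are gone on the product side, C5-N3 and N1-N7. Cutting the ring at those two places frees the N3 and N7 pair as its own molecule, and what remains is the open chain. No pair of atoms that is unbonded on the left carries a bond on the right, so the drawing shows no new bond between fresh partners. What is new lies in two bonds that were ring bonds on the left. N3 and N7 are held by a triple bond in dinitrogen. C5 and N9 are held by a triple bond in the nitrile imine. The reactant and dinitrogen carry no formal charge as drawn. In the nitrile imine N9 carries a formal plus charge and N1 carries a formal minus charge. Both reaction energies are differences between the separate, relaxed molecules of the two sides, product side less reactant side; in this class one molecule becomes two; the geometries, the harmonic frequencies and the energies all come from one level, B3LYP-D3(BJ)/def2-SVP in the gas phase. This step's reaction energy: 27.8 kcal/mol in electronic energy, 22.3 kcal/mol with zero-point energy; the correction is -5.5 kcal/mol. Every vibration keeps some energy even at absolute zero, its zero-point energy; where one molecule splits, some of its vibrations turn into translation and rotation of the two parts, which takes from the product side's zero-point energy. Whatever the class, over 8,144 computed steps in which one molecule becomes two, the largest with 24 non-hydrogen atoms, around a median of -3.8 kcal/mol, four in five of the corrections lie from -5.0 kcal/mol to -2.4 kcal/mol; without a class to go by, the estimate is the electronic reaction energy less 3.8 kcal/mol, give or take 1.4 kcal/mol. Among 274 counted steps of this class the median correction is -5.2 kcal/mol; -5.4 kcal/mol to -4.8 kcal/mol holds four in five; the step told here stands under that range. The reaction energy with zero-point energy of a further step of this class is estimated by its electronic reaction energy less 5.2 kcal/mol, the margin being 0.4 kcal/mol, that range's farthest reach from its median; the margins told here describe the correction's spread, not the reaction energy's accuracy. On this step the coarser rule gives 24.0 kcal/mol against 22.3 kcal/mol computed: 1.7 kcal/mol apart, outside the coarser rule's margin of 1.4 kcal/mol. Worked with the class's median, 27.8 kcal/mol less 5.2 kcal/mol comes to 22.6 kcal/mol, 0.3 kcal/mol from the computed 22.3 kcal/mol, inside the class's margin of 0.4 kcal/mol; here the class's rule comes nearer; a step beyond the end of the class's range that lies nearer the median can still lie inside the class's margin, which is that range's longer side.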